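The reactant `O[CH2:6]/[C:3](=[CH:2]\[OH:7])[NH2:8]` is an alkene whose two carbons both carry heteroatoms. C3 bears the amino nitrogen N8 and the hydroxymethyl carbon C6, while its neighbour C2 bears the hydroxyl oxygen O7 with the hydrogen H7. The products as drawn are `[O:7]=[CH:2][C-:3]=[NH2+:8]` and methanol, `O[CH3:6]`. To get there, C6-C3 breaks, O7-H7 breaks, and C6-H7 forms, so that the hydroxymethyl group departs with the hydrogen that stood on O7. The reacting atoms H7, O7, C2, C3 and C6 close a ring of five atoms at the transition state. In the remaining fragment C3 is drawn with a negative formal charge and N8 with a positive one, C2-C3 drops to a single bond, C3-N8 rises to a double bond, and O7 ends as a carbonyl oxygen.

From the structures alone, the forecaster reasoned that C6 would be a poor leaving fragment, since it should have to take up electron density as its bond to C3 gives way. It reasoned that a carbon carrying only a hydroxyl group could not hold such charge well, so the carbon-carbon bond should have to stretch a long way ahead of the hydrogen transfer. C6-C3 was therefore expected to change before C6-H7. The forecaster judged the overall change to be strongly uphill, and it expected a late transition state on that ground. The forecaster thought that making a divalent carbon from a closed-shell molecule in one unimolecular step should be costly, and that the small ring would add to the cost. The changes were nevertheless expected to run within one continuous stage, without a plateau between them.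

Two conventions are needed to follow the path: bond orders are Wiberg bond orders in the IAO basis, and what follows is electronic energy at B3LYP-D3(BJ)/def2-SVP in the gas phase wherever nothing else is named, with each barrier counted from the minimum at the reactant end of the path.

The place to look on the reactant side is the pair of bonds around C6 and the hydroxyl hydrogen: at 25% of the stretch of the path in which the bonds change the electronic energy at B3LYP-D3(BJ)/def2-SVP in the gas phase is 44.3 kcal/mol above the minimum at the reactant end of the path, with C6-H7 at 1.80 Å (bond order 0.07), C6-C3 at 1.95 Å (0.75), O7-H7 at 0.98 Å (0.77). On the number of stages, the blind forecast that the path would run in one stage holds: the path has a single stage.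

What matters next is where each of the three bonds passes its midpoint. In the calculation C6-C3 is half changed at 43% of the stretch of the path in which the bonds change, and O7-H7 is half changed at 46% of that stretch. For the new bond to hydrogen, C6-H7 is half changed at 48% of that stretch. The blind forecast that C6-C3 would change before C6-H7 along the path has the numbers leaning its way: they put C6-C3 ahead, though not by enough on every measure for a firm call.

Where does the top of the path stand among these midpoints? The computed profile shows that the transition state lies at 49% of the stretch of the path in which the bonds change. As to its position, the blind forecast that the transition state would be late does not hold: judged by how far the bond changes have come, the transition state is central.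

The height of that point is the next question. The path's own level yields a barrier of 70.2 kcal/mol in electronic energy above the minimum at the reactant end of the path at B3LYP-D3(BJ)/def2-SVP in the gas phase. A single-point energy on the same geometries leads to a barrier of 75.6 kcal/mol in electronic energy above the minimum at the reactant end of the path at ωB97M-V/def2-TZVP//B3LYP-D3(BJ)/def2-SVP in the gas phase. The blind forecast of 55.0 kcal/mol for the barrier in electronic energy above the minimum at the reactant end of the path at B3LYP-D3(BJ)/def2-SVP in the gas phase lies 15.2 kcal/mol under the calculated value.

It remains to see where methanol and the formyl fragment stand at the product end of the stretch: at 100% of the stretch of the path in which the bonds change the electronic energy at B3LYP-D3(BJ)/def2-SVP in the gas phase is 46.6 kcal/mol above the minimum at the reactant end of the path, with C6-H7 at 1.10 Å (bond order 0.89), C6-C3 at 2.62 Å (0.03), O7-H7 at 1.89 Å (0.04).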